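In which ring of atoms do the bonds change? At the saddle point of `C/[C:5]([N:4]=[C:7]=O)=[N:8]/[NH:1][CH3:9]>>[H]/[N:1]=[N:8]\[C:5](C)=[N:4]/[C:7](=O)[CH3:9]` the reacting atoms form a ring of six atoms: C9, N1, N8, C5, N4 and C7. The two drawn structures show the methyl carbon C9 bonded to N1 on one side of the arrow and to C7 on the other, so C9-N1 breaks and C9-C7 forms. The rest of the ring changes in the same step: N8-N1 rises to a double bond, C5-N8 drops to a single bond, C5-N4 rises to a double bond and C7-N4 drops to a single bond. N1 keeps its hydrogen, and the oxygen stays on C7.

A barrier is always a barrier at some level, so a sceptic starts by asking where the structures came from. The saddle point and the minima on both sides were optimised at B3LYP-D3(BJ)/def2-SVP in the gas phase. The two other levels, B3LYP/def2-SVP and ωB97M-V/def2-TZVP, are single points on those structures. How high is the barrier at each of the three levels? How far does each single point stand from the level of the optimisation?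

Unless something else is named, an energy here is an electronic energy at B3LYP-D3(BJ)/def2-SVP in the gas phase, and a barrier is counted from the minimum at the reactant end of the path. Crossing this saddle point takes a barrier of 70.4 kcal/mol in electronic energy above the minimum at the reactant end of the path at B3LYP-D3(BJ)/def2-SVP in the gas phase. What does a single point with the dispersion term left out give? The calculation has a barrier of 72.8 kcal/mol in electronic energy above the minimum at the reactant end of the path at B3LYP/def2-SVP//B3LYP-D3(BJ)/def2-SVP in the gas phase. And with another functional and another basis set? That single point brings a barrier of 71.9 kcal/mol in electronic energy above the minimum at the reactant end of the path at ωB97M-V/def2-TZVP//B3LYP-D3(BJ)/def2-SVP in the gas phase.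

What has to be known next is where the path ends, counted from the same starting minimum. The optimisation level puts the two ends apart by a reaction energy of 24.3 kcal/mol in electronic energy between the minima at the two ends of the path at B3LYP-D3(BJ)/def2-SVP in the gas phase. The single point with the dispersion term left out carries a reaction energy of 25.4 kcal/mol in electronic energy between the minima at the two ends of the path at B3LYP/def2-SVP//B3LYP-D3(BJ)/def2-SVP in the gas phase. The remaining single point carries a reaction energy of 18.0 kcal/mol in electronic energy between the minima at the two ends of the path at ωB97M-V/def2-TZVP//B3LYP-D3(BJ)/def2-SVP in the gas phase.

Now the size of each difference in the barrier, in the same order of levels. What does the dispersion term do to this barrier? At B3LYP-D3(BJ)/def2-SVP, in electronic energy, the D3(BJ) dispersion term lowers the barrier, counted from the minimum at the reactant end of the path, by 2.4 kcal/mol. And for the remaining level, going from B3LYP-D3(BJ)/def2-SVP to ωB97M-V/def2-TZVP//B3LYP-D3(BJ)/def2-SVP, in electronic energy in the gas phase, raises the barrier, counted from the minimum at the reactant end of the path, by 1.5 kcal/mol.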